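In `N#CC[N:7]=[N+:4]=[N-:5].CCOC(=O)C[C:9]#[CH:2]>>CCOC(=O)C[c:9]1[n:5][n:4][n:7](CC#N)[cH:2]1` two new bonds have to be made: N7-C2, from the azide's substituted nitrogen to the alkyne's terminal carbon, and N5-C9, from the azide's end nitrogen to the alkyne's inner carbon, and no bond has to be broken outright. The azide is a chain of three nitrogens, N7, N4 and N5, with the formal positive charge on N4 and the formal negative charge on N5. N7 carries a methylene carbon, and that carbon carries a cyano group. The alkyne is a terminal one: C2 bears a hydrogen and C9 bears a methylene carbon. That methylene stands next to the carbonyl carbon of an ethyl ester. The product has one new five-membered ring, made of three nitrogens and two carbons. The carbon-carbon triple bond is used up, and C2-C9 ends as a bond inside the new ring. In the drawn product N4 and N5 carry no formal charge, and C9 and C2 each have one bond to a ring nitrogen.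

The numbers of 37 reactions of our own computing, each, as drawn, a 1,3-dipolar cycloaddition of an azide to an alkyne, stand together on a card (a summary in numbers, counted over reactions of one class) of this reaction's class; without exception they pair an azide with a terminal alkyne; where a reaction has more than one path, the card counts the one that bonds the substituted carbon of the alkyne to the terminal nitrogen of the azide. From one of the card's reactions to the next the group on the azide's nitrogen and the group on the methylene carbon beside a terminal triple bond change; nothing else that is drawn differs among them. At ωB97M-V/def2-TZVP//B3LYP-D3(BJ)/def2-SVP in the gas phase, all energies are electronic; a barrier counts from the separated molecules. With 19.4 kcal/mol as their median, eight of ten of the card's barriers fall between 17.6 kcal/mol and 20.5 kcal/mol. As an estimate for a member left out, the median of the others has a mean absolute error of 0.8 kcal/mol; for 89% of the members it lies within two kcal/mol. This reaction's own estimate, made without it, is 19.4 kcal/mol. Computed, this reaction's barrier comes to 19.0 kcal/mol. Among the card's barriers this one lies inside the span that holds eight of ten. The estimate came out 0.4 kcal/mol too high, a miss smaller than the card's mean error of 0.8 kcal/mol. At the saddle point, for N7-C2 eight of ten of the card's reactions have 2.15 Å to 2.21 Å, the card estimates 2.18 Å, and the calculation gives 2.21 Å; for N5-C9 eight of ten of the card's reactions have 2.17 Å to 2.24 Å, the card estimates 2.20 Å, and the calculation gives 2.19 Å. Estimate and calculation alike have the two forming bonds equally long to within 0.03 Å.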